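The bonds to be made and broken stand by their atom labels in the reaction `C[c:2]1[n:7][n:6][n:8](-c2cccc(-c3ccc(F)cc3)c2)[n:4]1>>C[C:2]#[N+:4][N-:8]c1cccc(-c2ccc(F)cc2)c1.[N:7]#[N:6]`. As drawn, from left to right, this step is a loss of dinitrogen from a 2-substituted tetrazole to a nitrile imine. The reactant has a five-membered ring of one carbon and four nitrogen atoms. In that ring C2 is bonded to N7 and N4, N7 to N6, N6 to N8, and N8 to N4. C2 carries a methyl group. N8 carries a phenyl ring, and this ring bears a second phenyl ring at the position meta to N8; the second ring has a fluorine para to the link between the two rings. The reactant has no formal charges. Two bonds break, C2-N7 and N8-N6, and no bond forms between atoms that were unbonded in the reactant. N7 and N6 leave as a pair and make up the dinitrogen molecule, in which N6-N7 is drawn as a triple bond. In the organic product C2, N4 and N8 form an open chain, with C2-N4 drawn as a triple bond, a formal positive charge on N4 and a formal negative charge on N8. The methyl group ends this chain at C2, and the fluorinated biaryl group ends it at N8. As its zero a barrier has the reactant at its lowest located minimum; the structures are the gas-phase ones throughout, and a solvent model is laid on them in single-point calculations; the level is B3LYP-D3(BJ)/def2-SVP throughout, and the kind of energy is electronic. For this step the calculation gives a barrier of 39.1 kcal/mol in the gas phase and of 39.7 kcal/mol in a conductor-like polarizable continuum model of toluene: a change of +0.6 kcal/mol. Across the 274 steps counted in this class, the shift of the barrier has +1.7 kcal/mol as its median and +0.6 kcal/mol to +2.0 kcal/mol as the span of eight in ten; this step, itself counted, lies at the lower edge of that span. Turning to a further step of this class, the barrier in the conductor-like model of toluene is estimated as the one in the gas phase plus 1.7 kcal/mol, in most cases within 1.1 kcal/mol, the span's greatest distance from the median; what the margin covers is the shift's spread among the counted steps, not a model's error; with 1.1 kcal/mol of margin on 1.7 kcal/mol, eight cases of ten share the sign of the shift, while its size runs from +0.6 kcal/mol to +2.0 kcal/mol. For the step at hand, 39.1 kcal/mol plus 1.7 kcal/mol gives 40.8 kcal/mol, and the calculation in the conductor-like model of toluene has 39.7 kcal/mol; the two lie 1.1 kcal/mol apart, inside the margin; had nothing been added, only 0.6 kcal/mol would lie between the two: this step is served better without the rule.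

How often such an estimate holds was counted on some computed cases of the class; for further cases it may hold less often.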